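Which bonds have to be made and broken in `O=[C:1]([N:3]=[N+:6]=[N-:8])[c:4]1ccccc1C(F)F>>[N:8]#[N:6].O=[C:1]=[N:3][c:4]1ccccc1C(F)F`, and at which atoms? The step drawn here, read from left to right, is a Curtius rearrangement.

C4-N3 forms, while C4-C1 and N3-N6 break: one bond is made and two are lost. The reactant `[N-:8]=[N+:6]=[N:3][C:1](=O)[c:4]1ccccc1C(F)F` is a single molecule, a benzene ring with substituents on two neighbouring ring carbons. C4 is the ring carbon that bears the carbonyl carbon C1. The ring carbon next to C4 bears a difluoromethyl group, whose carbon holds one hydrogen and two fluorine atoms; none of the bonds of that group stands among those that change.

As drawn, C1 has three neighbours: the carbonyl oxygen by a double bond, and C4 and N3 by single bonds. N3 opens the azide chain of three nitrogen atoms, with a double bond from N3 to N6 and another from N6 to N8. N6 carries the formal positive charge and N8 the formal negative charge, so the chain as a whole is neutral.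

Loss of C4-C1 takes the ring off the carbonyl carbon, and the new bond C4-N3 places that ring carbon on the nitrogen. Loss of N3-N6 parts N6 and N8 from the rest of the molecule as a pair. N6-N8 rises to a triple bond, which gives dinitrogen, `N#N`, with no formal charge on either atom. C1-N3 rises to a double bond. New in the second product, `O=[C:1]=[N:3][c:4]1ccccc1C(F)F`, is the isocyanate group: C1 now bears two double bonds, one to oxygen and one to N3, and N3 bears only C1 and C4.

In this class one molecule passes through the saddle point; level, geometries and harmonic frequencies: B3LYP-D3(BJ)/def2-SVP; an ideal gas, 298.15 K, 1 atm; barriers count from the reactant at its lowest located minimum. A Gibbs free energy of activation adds to the electronic barrier the changes in zero-point energy, thermal enthalpy and, times minus the temperature, entropy. The barrier goes from 38.7 kcal/mol in electronic energy to 34.6 kcal/mol in free energy: by -4.1 kcal/mol. The entropy term alone comes to -1.4 kcal/mol: a single molecule keeps its translation and nearly all its rotation on the way to the saddle point. Four in five of 220 counted reactions of the class show a correction from -4.9 kcal/mol to -3.1 kcal/mol, median -3.6 kcal/mol; here it lies inside that range. Taking 3.6 kcal/mol off the electronic barrier of each of these reactions gave the one in free energy to within 1.3 kcal/mol in at least four cases in five: the margin to keep. For this reaction the median correction gives 35.1 kcal/mol, the computed barrier 34.6 kcal/mol: a gap of 0.5 kcal/mol, inside the margin. On the same geometries the more reliable ωB97M-V/def2-TZVP gives this step an electronic barrier of 30.0 kcal/mol.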